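Question: which bonds does this step make between which labelled atoms, and how does its barrier stand within its class? In `C[C:6]#[N+:3][CH2-:1]`, a methyl group sits on C6, N3 carries the formal positive charge and the methylene end C1 the formal negative charge. In `CN(C)[CH:4]=[CH2:7]`, a dimethylamino group and a hydrogen sit on C4, and C7 is a methylene end. The reaction as drawn is `C[C:6]#[N+:3][CH2-:1].CN(C)[CH:4]=[CH2:7]>>CN(C)[C@@H:4]1[C:6](C)=[N:3][CH2:1][CH2:7]1`. The step drawn here, read from left to right, is a 1,3-dipolar cycloaddition of a nitrile ylide to an alkene. C6-C4 forms between the nitrile carbon and the amino-bearing alkene carbon, and C1-C7 forms between the two methylene ends. C4-C7 drops to a single bond. The carbon-nitrogen triple bond of the ylide is a double bond in the product, which carries no formal charge. The product has a five-membered ring of four carbons and one nitrogen. C4 is drawn there as a stereocentre. Barriers are heights above the separated molecules; every barrier here is an electronic energy at B3LYP-D3(BJ)/def2-SVP; a solvent model enters by single points alone, on the geometries optimised in the gas phase. This step's barrier is 9.0 kcal/mol in the gas phase and 10.5 kcal/mol in a conductor-like polarizable continuum model of toluene; the shift with the change of medium is +1.5 kcal/mol. With 166 steps of this class counted, the shift of the barrier has +1.0 kcal/mol as its median and +0.5 kcal/mol to +1.5 kcal/mol as the span of eight in ten; this step belongs to those counted and lies at the upper edge of that span. Should a further step of the class come up, the estimate of the barrier in the conductor-like model of toluene is the value in the gas phase plus 1.0 kcal/mol; the margin that goes with the estimate is 0.5 kcal/mol, the farthest that the span runs from its median; the margin takes up the spread of the shift: how near a continuum model comes to a real solvent is another matter. This step's barrier by the rule is 9.0 kcal/mol plus 1.0 kcal/mol, which is 10.0 kcal/mol; the calculation in the conductor-like model of toluene gives 10.5 kcal/mol, and that leaves 0.5 kcal/mol, inside the margin; without the 1.0 kcal/mol of the rule the gap is 1.5 kcal/mol.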